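`CO[C:1]([CH:3]=[CH2:6])=[CH2:5].O=C[C:2](Cl)=[CH2:4]`

Ring of six atoms, that's where all the bond changes sit: C1, C3, C6, C2, C4, C5, in that order round the loop. Four of those carbons belong to the diene `CO[C:1]([CH:3]=[CH2:6])=[CH2:5]` and two to the dienophile `O=C[C:2](Cl)=[CH2:4]`.

Diene first. Its chain runs C5, C1, C3, C6, with a double bond at each end, and C5 and C6 are the two methylene ends. C1 carries the methoxy group through its oxygen, and C3 carries one hydrogen. The diene reacts s-cis.

Now the dienophile. C4 is a methylene end, double-bonded to C2. C2 carries both the chlorine and the aldehyde group, so both substituents sit on one alkene carbon and C4 has none. The aldehyde carbon and its oxygen stay outside the ring of six. The transition state is exo.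

What happens at the atoms, all in the same step: C6-C2 forms and C5-C4 forms, and these two new bonds close the ring. C3-C1 rises to a double bond. C6-C3 drops to a single bond, C1-C5 drops to a single bond, and C2-C4 drops to a single bond. The whole change as drawn: `CO[C:1]([CH:3]=[CH2:6])=[CH2:5].O=C[C:2](Cl)=[CH2:4]>>CO[C:1]1=[CH:3][CH2:6][C@:2](Cl)(C=O)[CH2:4][CH2:5]1`.

The product is the cyclohexene `CO[C:1]1=[CH:3][CH2:6][C@:2](Cl)(C=O)[CH2:4][CH2:5]1`. The methoxy group ends up on C1, which is now a ring alkene carbon, with C3 as its partner, still holding its one hydrogen. C4, C5 and C6 are ring methylene carbons. C2 keeps the chlorine and the aldehyde group, and the aldehyde comes through unchanged. With C4 and C6 as its ring neighbours, C2 has four different groups on it, and the product is drawn as one stereoisomer at that carbon. C1 and C2 sit opposite each other in the ring, with C3 and C6 along one side and C5 and C4 along the other.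

As drawn, this reaction is a Diels-Alder reaction; a card of that class is counted over 38 such reactions that we have computed ourselves, each with a path that joins its two ends; all of them are computed here along the path that puts the dienophile's carbonyl, cyano or nitro group exo (away from the diene's inner carbons) and places the carbon that bears it 1,4 to the diene's substituted carbon on the new ring, and pair a 2-substituted open-chain diene with a 1,1-disubstituted alkene. At ωB97M-V/def2-TZVP//B3LYP-D3(BJ)/def2-SVP in the gas phase, all energies are electronic; a barrier counts from the separated molecules. The card's barriers have a median of 16.8 kcal/mol; eight of ten lie between 14.9 kcal/mol and 18.5 kcal/mol. How far such an estimate carries, the members show: left out in turn and given the median of the others, they are missed by 1.4 kcal/mol on the mean; for 82% of them the estimate lies within two kcal/mol. This reaction's own estimate, made without it, is 17.0 kcal/mol. Calculated, the barrier is 15.7 kcal/mol. That lies inside the span of the card's middle eight tenths. At 1.3 kcal/mol too high, the estimate's miss is about as large as the card's mean error of 1.4 kcal/mol. At the saddle point, C6-C2 measures 2.51 Å to 2.79 Å in eight of ten of the card's reactions, 2.61 Å by the card's estimate and 2.84 Å in the calculation; C5-C4 measures 1.99 Å to 2.09 Å in eight of ten of the card's reactions, 2.03 Å by the card's estimate and 2.04 Å in the calculation. By how far its bonds have changed, this is an early transition state.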